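`Fc1cc(F)cc([C:7]2=[CH:1][C@@H:9]3O[C@H:6]2[CH:4]=[CH:3]3)c1`

A: The difluorophenyl group sits on C7, with its two fluorine atoms meta to the bond to that carbon. C7 carries a double bond to C1, and C1 bears only a hydrogen.

B: What lies next to those two carbons?

A: C7 is bonded to the bridgehead C6, and C1 is bonded to the bridgehead C9. An oxygen joins C6 and C9. A second bridge runs from C6 through C4 and C3 to C9, with a double bond between C4 and C3 and one hydrogen on each of them.

B: Write the step out.

A: As drawn: `Fc1cc(F)cc([C:7]2=[CH:1][C@@H:9]3O[C@H:6]2[CH:4]=[CH:3]3)c1>>Fc1cc(F)cc(-[c:7]2[cH:1][cH:9]o[cH:6]2)c1.[CH:3]#[CH:4]`.

The step drawn here, read from left to right, is a retro-Diels-Alder loss of an alkyne from a 7-oxanorbornadiene to a furan.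

B: Which bonds have to go?

A: C9-C3 and C6-C4 break. C3 and C4 leave as acetylene, `C#C`. The five-membered ring of C7, C1, C9, oxygen and C6 remains as the furan `Fc1cc(F)cc(-[c:7]2[cH:1][cH:9]o[cH:6]2)c1`, and the aryl group stays on C7.

B: Leave the energies aside for now. What would one reason from these structures about the cost of the climb?

A: The forecaster reasoned that two carbon-carbon single bonds had to stretch before the stabilisation of the furan became available. It expected the gain of the furan ring to lower the climb.

B: Are the two breaking bonds alike, with the aryl group on one side only?

A: The forecaster argued that the aryl group on C7 would make them unequal. It reasoned that a lead by C9-C3 would spread charge or radical character over C9, C1 and C7, with the aryl group at a terminus of that array. It thought that a lead by C6-C4 would put the aryl group at the centre of the developing allyl fragment and help less. It expected C9-C3 to run slightly ahead of C6-C4.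

B: One event or several?

A: The forecaster expected a single concerted stage through one transition state with no intermediate. It pictured the two bonds stretched and the furan still unfinished at the saddle point. It concluded that the transition state would be central.

B: Then let us walk the path. What are the conventions?

A: Barriers are counted from the minimum at the reactant end of the path; unless something else is named they are given in electronic energy, in the gas phase, at B3LYP-D3(BJ)/def2-SVP. Bond orders are Wiberg bond orders in the IAO basis and charges are IAO charges.

B: What is there to look at on the way up?

A: Look at the two bonds that hold the bridge to the bridgeheads: at 51% of the stretch of the path in which the bonds change the electronic energy at B3LYP-D3(BJ)/def2-SVP in the gas phase is 36.8 kcal/mol above the minimum at the reactant end of the path, with C9-C3 at 2.21 Å (bond order 0.38), C6-C4 at 2.08 Å (0.44).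

B: Where along the stretch is the saddle point?

A: The transition state comes at 53% of the stretch of the path in which the bonds change. The blind forecast that the transition state would be central holds: judged by how far the bond changes have come, the transition state is central.

B: And how high is that pass?

A: The summit in the calculation comes as a barrier of 36.8 kcal/mol in electronic energy above the minimum at the reactant end of the path at B3LYP-D3(BJ)/def2-SVP in the gas phase. Beside it stands a barrier of 41.5 kcal/mol in electronic energy above the minimum at the reactant end of the path at ωB97M-V/def2-TZVP//B3LYP-D3(BJ)/def2-SVP in the gas phase. For the height, the blind forecast of 34.0 kcal/mol for the barrier in electronic energy above the minimum at the reactant end of the path at B3LYP-D3(BJ)/def2-SVP in the gas phase was 2.8 kcal/mol too low.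

B: Do the two bonds go one after the other?

A: C9-C3 is half changed at 44% of the stretch of the path in which the bonds change, and C6-C4 is half changed at 48% of that stretch. The blind forecast that C9-C3 would change before C6-C4 along the path stays open: the calculation does not settle it.

B: And the shape of the whole profile?

A: The forecast that the path would run in one stage holds: the path has a single stage.

B: What do the bridge bonds look like at the far side of the stretch?

A: Check the same two bonds once more: at 100% of the stretch of the path in which the bonds change the electronic energy at B3LYP-D3(BJ)/def2-SVP in the gas phase is 21.1 kcal/mol above the minimum at the reactant end of the path, with C9-C3 at 2.66 Å (bond order 0.05), C6-C4 at 2.60 Å (0.05). At 100% of that stretch the path is not yet at its end: the energy there lies 9.0 kcal/mol above the minimum at the product end of the path. The step has a reaction energy of 12.1 kcal/mol in electronic energy between the minima at the two ends of the path at B3LYP-D3(BJ)/def2-SVP in the gas phase.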